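`CC(C)O[C@@H:3]([CH2:5][CH:4]=[CH2:2])[CH:7]=[CH2:1]>>CC(C)O/[CH:3]=[CH:7]/[CH2:1][CH2:2][CH:4]=[CH2:5]` is the isopropoxy member, and `c1ccc(O[C@H:3]([CH2:5][CH:4]=[CH2:2])[CH:7]=[CH2:1])cc1>>c1ccc(O/[CH:3]=[CH:7]/[CH2:1][CH2:2][CH:4]=[CH2:5])cc1` is the phenoxy member. One class holds both reactions shown: taken from left to right as drawn, either one is a Cope rearrangement.

One change separates the two structures: the group on C3 is isopropoxy in the isopropoxy member and phenoxy in the phenoxy member. Left-hand side of each: an open-chain diene whose stereocentre is C3, which carries that group, one hydrogen and two arms. One arm runs C5, C4, C2, with the double bond at C2-C4; the other runs C7, C1, with the double bond at C7-C1. Right-hand side of each: one open chain, atoms in the order C3, C7, C1, C2, C4, C5. Bonds, same for both members: C2-C1 forms and C5-C3 breaks. C4-C5 rises to a double bond, and so does C3-C7, drawn trans. C2-C4 drops to a single bond, and so does C7-C1. C3 is no stereocentre on the right-hand side.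

Where the group sits: directly on C3 on both sides, bound through its oxygen, so on an atom whose bonds change. The members part at the atom bound to that oxygen, two bonds from C3: a saturated carbon with two methyl groups in the isopropoxy member, a benzene ring carbon in the phenoxy member.

Both reaction energies are defined alike: the difference between the reactant and the product, each at its lowest located minimum, with the left-hand side subtracted; the level B3LYP-D3(BJ)/def2-SVP and electronic energy are common to the four reaction energies; lower means more negative or less positive, and a lower member is named only where the two differ by more than 1.0 kcal/mol; the four numbers rest on the structures optimised in the gas phase. In the gas phase the reaction energy of the isopropoxy member is -3.7 kcal/mol and that of the phenoxy member -2.4 kcal/mol; the difference comes to 1.3 kcal/mol, and the lower value belongs to the isopropoxy member. The reaction energies in a conductor-like polarizable continuum model of acetonitrile are -4.0 kcal/mol (the isopropoxy member) and -2.1 kcal/mol (the phenoxy member), so that the isopropoxy member lies 1.9 kcal/mol lower. The difference, the phenoxy member's reaction energy less the isopropoxy member's, is what a formal exchange would cost or give: the phenoxy member's reaction forwards together with the isopropoxy member's backwards. The isopropoxy member's reaction energy shifts by -0.3 kcal/mol between the gas phase and the conductor-like model of acetonitrile; the phenoxy member's shifts by +0.3 kcal/mol; the difference was +1.3 kcal/mol and becomes +1.9 kcal/mol: a change of 0.6 kcal/mol. In this class, where 218 pairs of 172 reactions are counted, by size, reaction energies shift by 0.3 kcal/mol in the median and differences change by 0.3 kcal/mol; eight in ten differences change by no more than 0.7 kcal/mol; for the 157 pairs that can be ranked in the gas phase, the ranking in the conductor-like model of acetonitrile is the same in 147, reversed in none and too close to call in 10; this pair is part of that count. For a pair of the class that was not counted, no correction is applied: the difference in the gas phase is taken over in the conductor-like model of acetonitrile, and eight times out of ten that misses by 0.7 kcal/mol or less; of the 157 ranked pairs the ranking survives in 147; here the difference is no steadier than a single reaction energy, whose median shift is 0.3 kcal/mol against 0.3 kcal/mol; the accuracy of the continuum model is not what these counts test. Carried over unchanged, this pair's difference would be off by 0.6 kcal/mol, within the 0.7 kcal/mol allowed; the ranking is the same both times: the isopropoxy member lies lower in the gas phase and in the conductor-like model of acetonitrile.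

How often such an estimate holds was counted on some computed cases of the class; for further cases it may hold less often.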